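`CC[CH2:10]/[C:11](F)=[CH:9]\[CH:5]=[CH:4]/[CH:8]=[CH2:1]`

Let us look at the two ends of this chain. C10 is a methylene carbon that carries H10 and an ethyl group, and its neighbour C11 bears the fluorine. At the other end C1 is a terminal methylene, double-bonded to C8. Between them the chain runs through C9, C5 and C4, with double bonds at C11-C9, C5-C4 and C8-C1. We write the step out: `CC[CH2:10]/[C:11](F)=[CH:9]\[CH:5]=[CH:4]/[CH:8]=[CH2:1]>>CC/[CH:10]=[C:11](F)/[CH:9]=[CH:5]\[CH:4]=[CH:8]/[CH3:1]`. As drawn, from left to right, this step is a [1,7]-sigmatropic hydrogen shift.

So the H10-C10 bond breaks and the H10-C1 bond forms. C10-C11, C9-C5 and C4-C8 each rise to a double bond, while C11-C9, C5-C4 and C8-C1 each drop to a single bond. In the product C1 is a methyl carbon, and the ethyl group sits on C10, now a member of the conjugated chain.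

What can we say from the structures alone? The forecaster reasoned that the hydrogen must pass between two carbons several bonds apart. It reasoned that the chain must twist into a helix and pay some loss of conjugation. The barrier should come from those two costs. For the step as a whole, the forecaster reasoned, mistakenly, that both ends of the conjugated system gain substituents; in fact only the vinyl end gains one. The forecaster argued that alkenes with more substituents are more stable. The step should therefore run downhill.

Now we need energies, and one convention covers them: unless something else is named, an energy here is an electronic energy at ωB97M-V/def2-TZVP on geometries from B3LYP-D3(BJ)/def2-SVP in the gas phase, and a barrier is counted from the reactant at its lowest located minimum. For the saddle point, the calculation gives a barrier in electronic energy above the reactant at its lowest located minimum at ωB97M-V/def2-TZVP//B3LYP-D3(BJ)/def2-SVP in the gas phase that comes to 28.9 kcal/mol. The blind forecast of 22.0 kcal/mol for the barrier in electronic energy above the reactant at its lowest located minimum at ωB97M-V/def2-TZVP//B3LYP-D3(BJ)/def2-SVP in the gas phase came out 6.9 kcal/mol too low.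

Now we ask where the count begins. The minimum at the reactant end of the path is a starting point of its own, and from it the calculation has a barrier in electronic energy above the minimum at the reactant end of the path at ωB97M-V/def2-TZVP//B3LYP-D3(BJ)/def2-SVP in the gas phase that comes to 22.6 kcal/mol.

Next we turn to the level of theory. Keeping the structures of the saddle point and of the minima on both sides as B3LYP-D3(BJ)/def2-SVP gave them, the barrier in electronic energy above the reactant at its lowest located minimum in the gas phase is 22.6 kcal/mol at B3LYP-D3(BJ)/def2-SVP, 26.2 kcal/mol at ωB97X-D/6-311+G(d,p), 26.8 kcal/mol at ωB97X-D/def2-TZVP and 28.9 kcal/mol at ωB97M-V/def2-TZVP. We can read two of those entries against the geometry's own level. Going from B3LYP-D3(BJ)/def2-SVP to ωB97X-D/6-311+G(d,p)//B3LYP-D3(BJ)/def2-SVP, in electronic energy in the gas phase, raises the barrier, counted from the reactant at its lowest located minimum, by 3.6 kcal/mol. Likewise, going from B3LYP-D3(BJ)/def2-SVP to ωB97X-D/def2-TZVP//B3LYP-D3(BJ)/def2-SVP, in electronic energy in the gas phase, raises the barrier, counted from the reactant at its lowest located minimum, by 4.2 kcal/mol.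

The medium comes last, and we try two continuum models in each of two solvents. Going from the gas phase to a conductor-like polarizable continuum model of acetonitrile at B3LYP-D3(BJ)/def2-SVP, in electronic energy, moves the barrier, counted from the reactant at its lowest located minimum, by 0.9 kcal/mol, which counts as about the same; going from the gas phase to the SMD (solvation model based on density) continuum model of acetonitrile at B3LYP-D3(BJ)/def2-SVP, in electronic energy, moves the barrier, counted from the reactant at its lowest located minimum, by 0.8 kcal/mol, which counts as about the same. Going from the gas phase to a conductor-like polarizable continuum model of toluene at B3LYP-D3(BJ)/def2-SVP, in electronic energy, moves the barrier, counted from the reactant at its lowest located minimum, by 0.5 kcal/mol, which counts as about the same; going from the gas phase to the SMD (solvation model based on density) continuum model of toluene at B3LYP-D3(BJ)/def2-SVP, in electronic energy, moves the barrier, counted from the reactant at its lowest located minimum, by 0.2 kcal/mol, which counts as about the same.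

Where does the step lead? The path shows a reaction energy in electronic energy between the minima at the two ends of the path at B3LYP-D3(BJ)/def2-SVP in the gas phase that comes to -2.7 kcal/mol. The step has a reaction energy in electronic energy between the minima at the two ends of the path at ωB97M-V/def2-TZVP//B3LYP-D3(BJ)/def2-SVP in the gas phase that comes to -2.2 kcal/mol. The two sides show a reaction energy in electronic energy between the separate, relaxed molecules of the two sides at ωB97M-V/def2-TZVP//B3LYP-D3(BJ)/def2-SVP in the gas phase that comes to 0.8 kcal/mol. The blind forecast of -5.0 kcal/mol for the reaction energy in electronic energy between the separate, relaxed molecules of the two sides at ωB97M-V/def2-TZVP//B3LYP-D3(BJ)/def2-SVP in the gas phase came out 5.8 kcal/mol too low.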